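`O=[S:5]1(=O)[CH2:6][C:8](c2ccccc2Cl)=[C:9](C(F)(F)F)[CH2:4]1>>O=[S:5]=O.FC(F)(F)[C:9]([C:8](c1ccccc1Cl)=[CH2:6])=[CH2:4]`

`O=[S:5]1(=O)[CH2:6][C:8](c2cccc(Cl)c2)=[C:9](C(F)(F)F)[CH2:4]1>>O=[S:5]=O.FC(F)(F)[C:9]([C:8](c1cccc(Cl)c1)=[CH2:6])=[CH2:4]`

One class holds both reactions shown: taken from left to right as drawn, either one is a cheletropic loss of sulfur dioxide from a 3-sulfolene to a diene.

One change separates the two structures: the chlorine on the phenyl ring. In the 2-chlorophenyl member it is on the ring carbon next to the one attached to C8; in the 3-chlorophenyl member it is one ring carbon further round.

Left-hand side, in both members: one molecule, a five-membered ring of one sulfur and four carbons. S5 carries two oxygens and is bonded to C6 and C4, and the ring double bond lies between C8 and C9, with the chlorophenyl group on C8 and the trifluoromethyl group on C9.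

Right-hand side, in both members: two molecules. One is sulfur dioxide, made up of S5 and its two oxygens. The other is an open-chain diene with the carbons in the row C6, C8, C9, C4.

Bonds: C6-S5 breaks and C4-S5 breaks. C6-C8 rises to a double bond, C9-C4 rises to a double bond, and C8-C9 drops to a single bond. The right-hand side joins no new pair of atoms.

Where the changed group sits: the chlorophenyl group is on C8 on both sides, so the ring is attached directly to an atom whose bonds change. The chlorine itself is further off, three bonds from C8 in the 2-chlorophenyl member and four in the 3-chlorophenyl member.

Right-hand side less left-hand side, taken between the separate, relaxed molecules of the two sides: that is either member's reaction energy; the four reaction energies are computed at B3LYP-D3(BJ)/def2-SVP for the gas phase; two reaction energies within 1.0 kcal/mol of each other are too close to call; otherwise the more negative one is named as the lower; the same structures, optimised at B3LYP-D3(BJ)/def2-SVP, are used for both kinds of energy, and the harmonic frequencies come from that level; free energy is meant at 298.15 K, with each molecule as an ideal gas at 1 atm; one molecule ends as two in both reactions: translation and rotation are gained at the cost of vibration, a gain of entropy that the free energy counts and the electronic energy does not.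

The 2-chlorophenyl member has a reaction energy of 8.4 kcal/mol in electronic energy, the 3-chlorophenyl member one of 7.7 kcal/mol, 0.7 kcal/mol from each other: no lower member is named.

Taken in free energy, the reaction energy is -7.5 kcal/mol in the 2-chlorophenyl member's case and -8.6 kcal/mol in the 3-chlorophenyl member's; the 3-chlorophenyl member's reaction energy is the lower of the two, by 1.1 kcal/mol.

The difference, the 3-chlorophenyl member's reaction energy less the 2-chlorophenyl member's, is itself a reaction energy: that of a formal exchange, the 3-chlorophenyl member's reaction run forwards and the 2-chlorophenyl member's run backwards.

The step from electronic energy to free energy changes the reaction energy of the 2-chlorophenyl member by -15.9 kcal/mol and that of the 3-chlorophenyl member by -16.3 kcal/mol; the difference between the two changes by 0.4 kcal/mol, from -0.7 kcal/mol to -1.1 kcal/mol.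

In this class, where 365 pairs of 285 reactions are counted, a pair's difference changes by a median of 0.4 kcal/mol, against 16.4 kcal/mol for a reaction energy alone, both as sizes; in eight pairs out of ten the change is 0.8 kcal/mol or less; ranking is possible in electronic energy for 269 pairs: in free energy the ranking comes out the same in 248, opposite in none, too close to call in 21; this pair was itself counted.

Given a further pair from this class, take the difference in free energy to be its value in electronic energy: within 0.8 kcal/mol of that value eight times out of ten; the lower member stays the lower in 248 of 269 pairs that can be ranked; one reaction energy alone shifts by 16.4 kcal/mol in the median, at least double the 0.4 kcal/mol of a difference; what is measured is the change of the kind of energy, not the error of the harmonic treatment.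

This pair: a change of 0.4 kcal/mol in the difference, within the 0.8 kcal/mol that covers eight pairs in ten; the call is too close in electronic energy; in free energy the lower reaction energy belongs to the 3-chlorophenyl member.

How often such an estimate holds was counted on some computed cases of the class; for further cases it may hold less often.

B3LYP-D3(BJ)/def2-SVP puts the electronic reaction energies too low: on the same geometries ωB97M-V/def2-TZVP gives +17.0 kcal/mol for the 2-chlorophenyl member and +16.2 kcal/mol for the 3-chlorophenyl member.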